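The bonds to watch are all in this drawing: `CCOc1cc[c:1]([O:8][C:4](OC)=[S:3])cc1>>CCOc1cc[c:1]([S:3][C:4](OC)=[O:8])cc1`. C1-S3 has to form and C1-O8 has to break, so the ring carbon C1 changes partner from O8 to S3. C4 stays bonded to both of these atoms: O8-C4 rises to a double bond and C4-S3 drops to a single bond. The ethoxy group on the ring and the methoxy group on C4 stay as drawn on both sides.

As drawn, from left to right, this step is a 1,3 shift of an aryl group from oxygen to sulfur in O-aryl thiono compounds.

What do you want to know about this step? How high is the saddle point between these two structures? And when somebody quotes "the barrier", which kind of number do they mean? You are about to see one saddle point carry several numbers, so you need a convention before the first of them. Unless something else is named, an energy here is an electronic energy at ωB97M-V/def2-TZVP on geometries from B3LYP-D3(BJ)/def2-SVP in the gas phase and a barrier is counted from the reactant at its lowest located minimum.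

How high is it, then? For this saddle point the calculation gives a barrier of 49.1 kcal/mol in electronic energy above the reactant at its lowest located minimum at ωB97M-V/def2-TZVP//B3LYP-D3(BJ)/def2-SVP in the gas phase.

Now walk through the kinds of energy, one at a time. With zero-point energy in the count, you arrive at a barrier of 47.4 kcal/mol in electronic energy with zero-point energy above the reactant at its lowest located minimum at ωB97M-V/def2-TZVP//B3LYP-D3(BJ)/def2-SVP in the gas phase. Look at the same change on the level of the geometries: going from electronic energy to electronic energy with zero-point energy at B3LYP-D3(BJ)/def2-SVP in the gas phase lowers the barrier, counted from the reactant at its lowest located minimum, by 1.7 kcal/mol.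

What is the enthalpy of activation? It is the difference in heat content between the transition state and the reactant. For this step you find a barrier of 47.3 kcal/mol in enthalpy above the reactant at its lowest located minimum at ωB97M-V/def2-TZVP//B3LYP-D3(BJ)/def2-SVP in the gas phase. Once again, on the level of the geometries, going from electronic energy to enthalpy at B3LYP-D3(BJ)/def2-SVP in the gas phase lowers the barrier, counted from the reactant at its lowest located minimum, by 1.8 kcal/mol.

Next comes free energy, with every mode treated as harmonic. Here the calculation arrives at a barrier of 48.4 kcal/mol in free energy (harmonic, 1 atm) above the reactant at its lowest located minimum at ωB97M-V/def2-TZVP//B3LYP-D3(BJ)/def2-SVP in the gas phase. Switch the standard state and you read a barrier of 48.4 kcal/mol in free energy (harmonic, 1 M) above the reactant at its lowest located minimum at ωB97M-V/def2-TZVP//B3LYP-D3(BJ)/def2-SVP in the gas phase. On the level of the geometries, going from electronic energy to free energy (harmonic, 1 atm) at B3LYP-D3(BJ)/def2-SVP in the gas phase moves the barrier, counted from the reactant at its lowest located minimum, by 0.7 kcal/mol: the two values count as about the same. What about the low modes? Their other treatment brings you to a barrier of 47.7 kcal/mol in free energy (low modes after Grimme, 1 atm) above the reactant at its lowest located minimum at ωB97M-V/def2-TZVP//B3LYP-D3(BJ)/def2-SVP in the gas phase. The other standard state then gives a barrier of 47.7 kcal/mol in free energy (low modes after Grimme, 1 M) above the reactant at its lowest located minimum at ωB97M-V/def2-TZVP//B3LYP-D3(BJ)/def2-SVP in the gas phase. For this treatment, on the level of the geometries, going from electronic energy to free energy (low modes after Grimme, 1 atm) at B3LYP-D3(BJ)/def2-SVP in the gas phase lowers the barrier, counted from the reactant at its lowest located minimum, by 1.4 kcal/mol.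

Now return to electronic energy, hold the geometries fixed and vary the level of theory. What does each one give? Here they are side by side: the barrier in electronic energy above the reactant at its lowest located minimum in the gas phase, always with the saddle point and the minima on both sides as optimised at B3LYP-D3(BJ)/def2-SVP, comes to 47.0 kcal/mol at B3LYP-D3(BJ)/def2-SVP, 44.9 kcal/mol at B3LYP-D3(BJ)/def2-TZVP, 51.6 kcal/mol at M06-2X/def2-TZVP, 46.4 kcal/mol at PBE0-D3(BJ)/def2-TZVP and 49.1 kcal/mol at ωB97M-V/def2-TZVP. Now set each one against the level of the geometries. For the first comparison, in electronic energy in the gas phase, the change from B3LYP-D3(BJ)/def2-SVP to B3LYP-D3(BJ)/def2-TZVP//B3LYP-D3(BJ)/def2-SVP lowers the barrier, counted from the reactant at its lowest located minimum, by 2.1 kcal/mol. For the second, in electronic energy in the gas phase, the change from B3LYP-D3(BJ)/def2-SVP to M06-2X/def2-TZVP//B3LYP-D3(BJ)/def2-SVP raises the barrier, counted from the reactant at its lowest located minimum, by 4.6 kcal/mol. For the third, in electronic energy in the gas phase, the change from B3LYP-D3(BJ)/def2-SVP to PBE0-D3(BJ)/def2-TZVP//B3LYP-D3(BJ)/def2-SVP moves the barrier, counted from the reactant at its lowest located minimum, by 0.6 kcal/mol: the two values count as about the same.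

Where does the step lead? You get a -17.4 kcal/mol reaction energy in electronic energy between the minima at the two ends of the path at B3LYP-D3(BJ)/def2-SVP in the gas phase. The step ends with a -19.7 kcal/mol reaction energy in electronic energy between the minima at the two ends of the path at ωB97M-V/def2-TZVP//B3LYP-D3(BJ)/def2-SVP in the gas phase.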